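The forecaster's first look falls on the reaction as drawn, `O=[S@:5]1[CH2:4][C:1](C2CCC2)=[CH:6][CH2:3][O:7]1>>O=[S:5]=[O:7].C1CC([C:1](=[CH2:4])[CH:6]=[CH2:3])C1`. The forecaster reasoned that the six-membered ring would fall apart in a single event, with sulfur dioxide leaving a substituted butadiene behind. The step drawn here, read from left to right, is a retro-hetero-Diels-Alder loss of sulfur dioxide from a sultine to a diene. The ring of the reactant holds S5, O7, C3, C6, C1 and C4 in that sequence, and the cyclobutyl group stands on C1. Two bonds break, C4-S5 and C3-O7. C1-C6 drops to a single bond, C4-C1 and C6-C3 each rise to a double bond, and O7-S5 gains double-bond character.

The forecaster judged the sultine ring labile compared with the corresponding sulfones, and it reasoned from that lability to a figure for the barrier. The forecaster thought the two breaking bonds very different in character. The carbon-oxygen bond should be short and polar, and the carbon-sulfur bond should be long and soft. The forecaster reasoned that the sulfur-oxygen unit would already be developing its second double bond, so C3-O7 should stretch substantially. C4-S5 was expected to stretch proportionally less from its longer start and to end up longer in absolute terms. The forecaster reasoned that the release of a small gaseous molecule would drive the step, so the transition state should not sit late. The forecaster pictured both bonds as partly broken and the sulfur dioxide unit as partly formed, and it concluded that the transition state would sit in the middle of the path.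

The saddle point in the calculation carries a single imaginary frequency of 374i cm-1. Of the motion in that mode, of the stretching of the two breaking bonds in the imaginary mode, C3-O7 makes up 77%. For the carbon-sulfur bond, the optimised structures give C4-S5 measuring 1.85 Å at the reactant end of the path and C4-S5 measuring 2.28 Å at the transition state. The forecast of 2.45 Å for C4-S5 was 0.17 Å too long. The carbon-oxygen bond shows C3-O7 measuring 1.43 Å at the reactant end of the path and C3-O7 measuring 1.98 Å at the transition state. The forecast of 2.15 Å for C3-O7 was 0.17 Å too long.

The electronic picture comes next. The bond orders are of Wiberg's kind, in the IAO basis and the charges are IAO charges, at B3LYP-D3(BJ)/def2-SVP. For the two breaking bonds, the bond order of C4-S5 at the transition state, 0.43, and that of C3-O7, 0.39, are about the same. Along the carbon chain the saddle point has a C4-C1 bond order of 1.37 at the transition state and a C6-C3 bond order of 1.43, beside a C1-C6 bond order of 1.40. The departing sulfur unit has an O7-S5 bond order of 1.12. Its oxygen appears as O7 with a charge of -0.56 e at the reactant end of the path and O7 with a charge of -0.68 e at the transition state. The sulfur appears as S5 with a charge of 1.25 e at the reactant end of the path and S5 with a charge of 1.25 e at the transition state. On the carbon side the path has C3 with a charge of -0.05 e at the reactant end of the path and C3 with a charge of -0.12 e at the transition state. The opposite end of the chain has C4 with a charge of -0.40 e at the reactant end of the path and C4 with a charge of -0.36 e at the transition state.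

How far has each bond come? C4-S5 has made 54% of its change in bond order, and C3-O7 has made 60% of its change in bond order. The two breaking bonds have made 57% of their change in bond order on average, with a synchronicity of 0.95 at the transition state. The blind forecast that the transition state would be central holds: the transition state is central.

Energies remain. What follows is free energy (harmonic, 1 M) at ωB97M-V/def2-TZVP on geometries from B3LYP-D3(BJ)/def2-SVP in the gas phase wherever nothing else is named, with each barrier counted from the reactant at its lowest located minimum. The path computed for this step runs through the exo saddle point, though the endo one is lower in energy. Between the two sides the calculation gives a reaction energy of -3.7 kcal/mol in free energy (harmonic, 1 M) between the separate, relaxed molecules of the two sides at ωB97M-V/def2-TZVP//B3LYP-D3(BJ)/def2-SVP in the gas phase. The step itself faces a barrier of 23.9 kcal/mol in free energy (harmonic, 1 M) above the reactant at its lowest located minimum at ωB97M-V/def2-TZVP//B3LYP-D3(BJ)/def2-SVP in the gas phase. The blind forecast of 24.0 kcal/mol for the barrier in free energy (harmonic, 1 M) above the reactant at its lowest located minimum at ωB97M-V/def2-TZVP//B3LYP-D3(BJ)/def2-SVP in the gas phase was 0.1 kcal/mol too high, which counts as a hit.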